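`C[BH-:9](C)[O+:2]=[CH:1]Cc1ccc(Cl)cc1`

H9-C1 has to form and B9-H9 has to break in `C[BH-:9](C)[O+:2]=[CH:1]Cc1ccc(Cl)cc1>>C[B:9](C)[O:2][CH2:1]Cc1ccc(Cl)cc1`. The step drawn here, read from left to right, is a hydride shift from boron to carbon in the Lewis adduct of a borane and a carbonyl compound. The left side is one molecule: para-chlorophenylacetaldehyde with its carbonyl oxygen, O2, bonded to the boron of dimethylborane. The right side is also one molecule, a neutral borinic ester, in which a dimethylboron unit is bonded to the oxygen of para-chlorophenethyl alcohol. The carbonyl carbon, C1, is drawn with one hydrogen on the left and two on the right, and the second of these is H9, which makes C1 a methylene carbon attached to oxygen. C1-O2 drops to a single bond. On the left, boron atom B9 is drawn with a formal negative charge and with H9 still attached, while O2 is drawn with a formal positive charge and a double bond to C1. On the right, O2 is drawn with single bonds only, and neither B9 nor O2 carries a formal charge. Throughout this class one molecule becomes another; the two reaction energies told here are taken between the reactant and the product, each at its lowest located minimum, as the product side's energy less the reactant side's; everything here is at B3LYP-D3(BJ)/def2-SVP in the gas phase, the geometries and harmonic frequencies too. In electronic energy the reaction energy is -48.4 kcal/mol, with zero-point energy -45.9 kcal/mol: this step's correction comes to +2.5 kcal/mol. The correction is a change in zero-point energy, the energy that every vibration keeps even at absolute zero: as many molecules leave as entered, and what changes is how stiff the vibrations are. Class aside, over 14,077 computed steps in which one molecule becomes another, none larger than 26 non-hydrogen atoms, around a median of 0.0 kcal/mol, four in five of the corrections lie from -0.9 kcal/mol to +1.8 kcal/mol; for any such step of a class not counted here the electronic reaction energy stands as the estimate; margin 1.8 kcal/mol. In this class by itself 253 steps are counted: a median correction of +2.6 kcal/mol, with four in five from +2.1 kcal/mol to +2.8 kcal/mol; this step's own correction lies inside that range. On a further step of the class the estimate of the reaction energy with zero-point energy is its electronic reaction energy plus 2.6 kcal/mol, give or take 0.5 kcal/mol, that range's farthest reach from its median; such a margin covers the correction alone and says nothing of how accurate either reaction energy is. Worked on this step, the rule by the count of molecules keeps -48.4 kcal/mol; computed: -45.9 kcal/mol; 2.5 kcal/mol apart, outside the count's margin of 1.8 kcal/mol. The class's rule, worked likewise: -48.4 kcal/mol plus 2.6 kcal/mol gives -45.8 kcal/mol, 0.1 kcal/mol from the computed -45.9 kcal/mol, inside the class's margin of 0.5 kcal/mol; on this step the class's rule is the closer of the two.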